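What happens to the bonds of this four-membered ring when it opens, and how is the barrier of that step to be read?

Read the groups off the drawing first, `CO[C:3]1=[CH:2][C:4](=O)[C@@H:7]1OC(F)(F)F>>CO/[C:3]([CH:2]=[C:4]=O)=[CH:7]/OC(F)(F)F`: C3 bears a methoxy group, C7 bears a trifluoromethoxy group and one hydrogen, and C4, the atom between C2 and C7, is a carbonyl carbon. The step drawn here, read from left to right, is an electrocyclic ring opening of a cyclobutenone to a vinylketene.

The reactant, `CO[C:3]1=[CH:2][C:4](=O)[C@@H:7]1OC(F)(F)F`, has a ring of four carbons, C3, C2, C4 and C7. The ring's double bond joins C3 to C2, and C2 carries one hydrogen. C7 is the one saturated carbon of the ring, bonded to both C3 and C4.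

One bond is broken as drawn: C4-C7 breaks, and the ring is gone. C2-C3 drops to a single bond. C3-C7 rises to a double bond, and C4-C2 rises to a double bond. In the open-chain product, `CO/[C:3]([CH:2]=[C:4]=O)=[CH:7]/OC(F)(F)F`, C4 bears two double bonds, one to its oxygen and one to C2, and this is the ketene unit. C3 and C7 now form the new vinyl double bond, with the methoxy group on C3 and the trifluoromethoxy group on C7.

In this class one molecule passes through the saddle point; level, geometries and harmonic frequencies: B3LYP-D3(BJ)/def2-SVP, gas phase; both barriers count from the reactant at its lowest located minimum. A barrier with zero-point energy is the electronic barrier plus the change in the energy that vibrations retain at absolute zero. This step's barrier is 29.5 kcal/mol in electronic energy and 27.6 kcal/mol with zero-point energy: a correction of -1.9 kcal/mol. -1.7 kcal/mol is the median correction over 649 of the class's steps, and -1.9 kcal/mol to -1.5 kcal/mol holds four in five of them; the step told here lies at the lower end of that range. With only the electronic barrier of a further step in hand: take off 1.7 kcal/mol, keep 0.2 kcal/mol as margin; at least four of five counted steps lay inside. Here: 27.8 kcal/mol with the median correction, 27.6 kcal/mol by the calculation: 0.2 kcal/mol apart, inside the margin.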